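The cyanomethyl member: `C/[C:1](CC#N)=[S+:5]\[O-:2].FC(F)(F)[C:9]#[C:3]C(F)(F)F>>C[C@@:1]1(CC#N)[S:5][O:2][C:3](C(F)(F)F)=[C:9]1C(F)(F)F`. The cyclopropyl member: `C/[C:1](C1CC1)=[S+:5]\[O-:2].FC(F)(F)[C:9]#[C:3]C(F)(F)F>>C[C@@:1]1(C2CC2)[S:5][O:2][C:3](C(F)(F)F)=[C:9]1C(F)(F)F`.

The two reactions shown share their class: either one, taken from left to right as drawn, is a 1,3-dipolar cycloaddition of a sulfine (a thiocarbonyl oxide) to an alkyne.

One group on C1 is all that separates the cyanomethyl member from the cyclopropyl member: a methylene carrying a cyano group in the one, a three-membered carbon ring joined to C1 through one of its ring carbons in the other. On the left-hand side of each reaction stand two molecules. One is a sulfine, in which C1 carries a methyl group and the changed group and is double-bonded to S5; S5, with a formal positive charge, is bonded to O2, which has a formal negative charge. The other is an alkyne whose triple bond joins C9 and C3, each of these carbons bearing a trifluoromethyl group. On the right-hand side of each reaction stands one molecule with a five-membered ring, running through C1, S5, O2, C3 and C9 and closing back on C1. Two new bonds are present there, C1-C9 and O2-C3. C1-S5 drops to a single bond, and C9-C3 drops to a double bond. The formal charges on S5 and O2 are gone, and C1 is a stereocentre with four different substituents, drawn in one configuration. On both sides the changed group sits directly on C1, an atom whose bonds change.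

A reaction energy is, for both members, the difference between the separate, relaxed molecules of the two sides, left-hand side subtracted from right-hand side; lower means further towards the negative; at 1.0 kcal/mol or less apart, two reaction energies are too close to call; the four numbers rest on the structures optimised in the gas phase; the four reaction energies are electronic energies, computed at B3LYP-D3(BJ)/def2-SVP.

In the gas phase, -66.9 kcal/mol is computed as the reaction energy of the cyanomethyl member, -66.8 kcal/mol as that of the cyclopropyl member; with a difference of 0.1 kcal/mol no lower member is named.

The reaction energies in a conductor-like polarizable continuum model of acetonitrile are -65.1 kcal/mol (the cyanomethyl member) and -63.1 kcal/mol (the cyclopropyl member): a difference of 2.0 kcal/mol, and the cyanomethyl member lies lower.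

Subtracting the cyanomethyl member's reaction energy from the cyclopropyl member's gives the energy of a formal exchange: the cyclopropyl member's reaction forwards, the cyanomethyl member's backwards.

As the medium changes, the cyanomethyl member's reaction energy shifts by +1.8 kcal/mol, the cyclopropyl member's by +3.7 kcal/mol; the difference between the two changes by 1.9 kcal/mol, from +0.1 kcal/mol to +2.0 kcal/mol.

In this class, where 566 pairs of 461 reactions are counted, a pair's difference changes by a median of 0.5 kcal/mol, against 4.7 kcal/mol for a reaction energy alone, both as sizes; in eight pairs out of ten the change is 1.0 kcal/mol or less; 435 pairs can be ranked in the gas phase, and in the conductor-like model of acetonitrile the ranking is unchanged in 411, reversed in 1 and lost, as too close, in 23; this pair is one of the pairs counted for the class.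

If a pair is a new one of this class, estimate the difference in the conductor-like model of acetonitrile by the one in the gas phase; eight times out of ten the two lie within 1.0 kcal/mol; the lower member stays the lower in 411 of 435 pairs that can be ranked; a difference changes by 0.5 kcal/mol in the median, a reaction energy on its own shifts by 4.7 kcal/mol: at least twice as much; what is measured is the change of medium, not the error of the continuum model.

This pair: a change of 1.9 kcal/mol in the difference, outside the 1.0 kcal/mol that covers eight pairs in ten; in the gas phase no lower member can be named, while in the conductor-like model of acetonitrile the cyanomethyl member lies lower.

How often such an estimate holds was counted on some computed cases of the class; for further cases it may hold less often.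

Oxidised sulfur needs a larger basis than def2-SVP. B3LYP-D3(BJ)/def2-SVP puts the gas-phase reaction energies too low: on the same geometries ωB97M-V/def2-TZVP gives -55.6 kcal/mol for the cyanomethyl member and -55.6 kcal/mol for the cyclopropyl member.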